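Groups first, straight off the drawing: `COC[C:9](=[O:1])[Si:8](C)(C)C>>COC[C:9][O:1][Si:8](C)(C)C`. On the left, `COC[C:9](=[O:1])[Si:8](C)(C)C`, C9 is a carbonyl carbon, double-bonded to O1, with Si8 on one side and a methoxymethyl group on the other. The methylene carbon next to C9 bears the methoxy oxygen, and Si8 carries three methyl groups. On the right stands `COC[C:9][O:1][Si:8](C)(C)C`. The step drawn here, read from left to right, is a 1,2-shift of silicon from carbon to oxygen in an acylsilane. In the product, O1 is bonded to both C9 and Si8, a silyl ether oxygen. C9 has two single bonds, one to O1 and one to the methylene carbon, and no hydrogen on it: a carbene carbon as drawn. Neither side carries a formal charge, and neither has a ring. New on the product side is Si8-O1. Gone is Si8-C9. C9-O1 drops to a single bond.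

The two levels differ in how the energy is computed, not in the structures: the geometries are those of B3LYP-D3(BJ)/def2-SVP; by reaction energy is meant the difference between the reactant and the product, each at its lowest located minimum; all energies are electronic energies in the gas phase. For this step the calculation gives a reaction energy of 31.5 kcal/mol at B3LYP-D3(BJ)/def2-SVP and of 24.5 kcal/mol at ωB97M-V/def2-TZVP: the reaction energy shifts by -7.0 kcal/mol. Among the 105 steps counted for this class, the shift has a median of -6.6 kcal/mol, eight of ten from -6.9 kcal/mol to -6.3 kcal/mol; this step, one of those counted, lies under that span. For a further step of this class, the class's rule gives that step's reaction energy at ωB97M-V/def2-TZVP as the one at B3LYP-D3(BJ)/def2-SVP less 6.6 kcal/mol, with a margin of 0.3 kcal/mol (how far that span reaches from its median); the margin tells how well the one level can stand in for the other in this class, not how accurate either is. Worked on this step, 31.5 kcal/mol less 6.6 kcal/mol makes 24.9 kcal/mol, against 24.5 kcal/mol at ωB97M-V/def2-TZVP; the two values lie 0.4 kcal/mol apart, outside the margin.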